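Which bonds change in the step `C1CC1[CH:4]=[O+:6][BH3-:5]>>C1CC1[CH2:4][O:6][BH2:5]`, and what stands at the reacting atoms?

The step drawn here, read from left to right, is a hydride shift from boron to carbon in the Lewis adduct of a borane and a carbonyl compound.

H5-C4 forms, B5-H5 breaks, and C4-O6 drops to a single bond. In the reactant, boron B5 carries three hydrogens, H5 among them, and a formal negative charge, and it is bound to O6. O6 carries a formal positive charge and is double-bonded to C4. C4 bears one hydrogen and a cyclopropyl group, a three-membered carbon ring joined to C4 through one of its carbons. The product is a neutral alkoxyborane with no formal charges. Its C4 is a methylene carbon that holds the former H5, its original hydrogen, the ring carbon and O6, and its B5 holds two hydrogens and O6.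

Each barrier stands above the reactant at its lowest located minimum; barriers are told in electronic energy, at B3LYP-D3(BJ)/def2-SVP; every structure stays as optimised in the gas phase; a solvent model changes the energy alone. For this step a barrier of 16.5 kcal/mol in the gas phase stands beside one of 18.8 kcal/mol in a conductor-like polarizable continuum model of acetonitrile, and the shift is +2.3 kcal/mol. Taking the 257 counted steps of the class together, the shifts centre on a median of +2.8 kcal/mol, with eight of ten inside +2.0 kcal/mol to +3.4 kcal/mol; this step, itself counted, lies within that span. With a further step of the class in view, add 2.8 kcal/mol to its barrier in the gas phase to estimate the one in the conductor-like model of acetonitrile; the margin on that is 0.8 kcal/mol, the span's greatest distance from the median; the margin tells how well the one medium's barrier can stand in for the other's, nothing on the continuum model's accuracy. This step's barrier by the rule is 16.5 kcal/mol plus 2.8 kcal/mol, which is 19.3 kcal/mol, and the calculation in the conductor-like model of acetonitrile has 18.8 kcal/mol, so that 0.5 kcal/mol lies between the two, inside the margin; without the 2.8 kcal/mol of the rule the gap is 2.3 kcal/mol.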